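In `C[N+:4](=[CH2:9])[N-:7]C(=O)C(F)(F)F.C/[CH:5]=[CH:8]\[N+](=O)[O-]>>C[N:4]1[CH2:9][C@@H:5](C)[C@@H:8]([N+](=O)[O-])[N:7]1C(=O)C(F)(F)F`, C9-C5 forms, N7-C8 forms, C9-N4 drops to a single bond and C5-C8 drops to a single bond.

The step drawn here, read from left to right, is a 1,3-dipolar cycloaddition of an azomethine imine to an alkene.

On the left stands the azomethine imine `[CH2:9]=[N+:4](C)[N-:7]C(=O)C(F)(F)F`, which is neutral overall and carries a positive formal charge on N4 and a negative formal charge on N7. N4 bears a methyl group, a single bond to N7 and a double bond to the methylene carbon C9. N7 bears a trifluoroacetyl group. Its partner is the alkene `C/[CH:5]=[CH:8]\[N+](=O)[O-]`, in which C5 and C8 each hold one hydrogen. C5 bears a methyl group and C8 a nitro group, and these two groups are drawn cis to each other across the double bond.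

On the right stands one molecule, `C[C@@H:5]1[CH2:9][N:4](C)[N:7](C(=O)C(F)(F)F)[C@@H:8]1[N+](=O)[O-]`. Its ring has five members, three carbons and two nitrogens. In ring order the atoms are N4, C9, C5, C8 and N7. Both ring nitrogens are drawn without a formal charge. The new bond at C9 links the methylene carbon to the ring carbon that bears the methyl group, C5. The new bond at N7 links the nitrogen that bears the trifluoroacetyl group to the ring carbon that bears the nitro group, C8. C5 and C8 are both stereocentres in the product, and each keeps one hydrogen.

The comparison is of electronic energies in the gas phase; the geometries come from B3LYP-D3(BJ)/def2-SVP and stay the same at both levels; each reaction energy is taken between the separate, relaxed molecules of the two sides.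

This step's reaction energy reads -45.2 kcal/mol at B3LYP-D3(BJ)/def2-SVP and -34.9 kcal/mol at B3LYP-D3(BJ)/def2-TZVP: the reaction energy shifts by +10.3 kcal/mol.

Within the class, over 238 counted steps, the median shift is +8.8 kcal/mol and eight of ten fall between +8.0 kcal/mol and +10.1 kcal/mol; this step is among those counted and lies over that span.

On a further step of the class, the class's rule gives its reaction energy at B3LYP-D3(BJ)/def2-TZVP as the one at B3LYP-D3(BJ)/def2-SVP plus 8.8 kcal/mol, with a margin of 1.3 kcal/mol, as far as that span reaches from the median; such a margin covers the move from one level to the other and says nothing of the error left at the second.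

This step by the rule: -45.2 kcal/mol plus 8.8 kcal/mol comes to -36.4 kcal/mol, where B3LYP-D3(BJ)/def2-TZVP gives -34.9 kcal/mol, a gap of 1.5 kcal/mol, outside the margin. This step's reaction energy is better taken from ωB97M-V/def2-TZVP, which on the same geometries gives -46.9 kcal/mol.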